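`[N-:5]=[N+:3]=[O:6].COC[CH:9]=[C:1](C)C>>COC[C@@H:9]1[O:6][N:3]=[N:5][C:1]1(C)C`

`[N-:5]=[N+:3]=[O:6].C[C:1](C)=[CH:9]C(=O)C(F)(F)F>>C[C:1]1(C)[N:5]=[N:3][O:6][C@H:9]1C(=O)C(F)(F)F`

The two reactions shown share their class: either one, taken from left to right as drawn, is a 1,3-dipolar cycloaddition of nitrous oxide to an alkene.

Both reactions start from the same three-atom chain of nitrous oxide, with O6 at one end, N3 in the middle and N5 at the other end. In both alkenes, C1 carries two methyl groups and is double-bonded to C9, which carries one hydrogen. The left-hand side of the methoxymethyl member and of the trifluoroacetyl member therefore has two separate molecules, nitrous oxide and the alkene. The right-hand side of each has one molecule, a five-membered ring of C9, O6, N3, N5 and C1. Two bonds are new on the right: O6-C9 and N5-C1. C9-C1 drops to a single bond, and O6-N3 drops to a single bond. The formal charges on N3 and N5 are gone.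

The one changed group sits on C9. In the methoxymethyl member it is a methoxymethyl group, joined to C9 through its methylene carbon. In the trifluoroacetyl member it is a trifluoroacetyl group, joined to C9 through its carbonyl carbon. On the left-hand side, the group stands on a carbon of the alkene double bond. On the right-hand side, it stands on the ring carbon bonded to O6 and C1. On both sides, then, it sits directly on an atom whose bonds change.

For both members the reaction energy is taken between the separate, relaxed molecules of the two sides, right-hand side less left-hand side; the reaction energies compared come from the single level B3LYP-D3(BJ)/def2-SVP, for the gas phase; reaction energies are ranked with their signs, the more negative being the lower, and not ranked at 1.0 kcal/mol or less apart; the same structures, optimised at B3LYP-D3(BJ)/def2-SVP, are used for both kinds of energy, and the harmonic frequencies come from that level; the conditions behind a free energy are an ideal gas at 1 atm for each molecule, and 298.15 K; where two molecules become one, the free motion of two is traded for vibration in one, and the entropy so lost puts the reaction energy in free energy above the electronic one.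

In electronic energy the reaction energy of the methoxymethyl member is -10.6 kcal/mol and that of the trifluoroacetyl member -0.1 kcal/mol, so that the methoxymethyl member lies 10.5 kcal/mol lower.

The methoxymethyl member has a reaction energy of 4.8 kcal/mol in free energy, the trifluoroacetyl member one of 15.8 kcal/mol: the methoxymethyl member is lower in reaction energy by 11.0 kcal/mol.

Subtracting the methoxymethyl member's reaction energy from the trifluoroacetyl member's gives the energy of a formal exchange: the trifluoroacetyl member's reaction forwards, the methoxymethyl member's backwards.

As the kind of energy changes, the methoxymethyl member's reaction energy shifts by +15.4 kcal/mol, the trifluoroacetyl member's by +15.9 kcal/mol: the difference goes from +10.5 kcal/mol to +11.0 kcal/mol, a change of 0.5 kcal/mol.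

From 211 reactions of this class 242 pairs were formed and counted: one reaction energy shifts by 14.5 kcal/mol and a pair's difference by 0.4 kcal/mol (median sizes); in eight pairs out of ten the difference changes by 0.9 kcal/mol at most; 177 pairs can be ranked in electronic energy, and in free energy the ranking is unchanged in 162, reversed in none and lost, as too close, in 15; this pair was itself counted for the class.

In the case of one more pair from this class, estimate the difference in free energy by the one in electronic energy; eight times out of ten the two lie within 0.9 kcal/mol; the ranking is kept in 162 of 177 ranked pairs; single reaction energies are shifted at least twice as much, 14.5 kcal/mol against 0.4 kcal/mol in the median; the counts compare one setting with the other and give no verdict on the harmonic treatment.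

In this pair the difference changes by 0.5 kcal/mol, within the rule's 0.9 kcal/mol; in electronic energy as in free energy, the lower reaction energy belongs to the methoxymethyl member.

How often such an estimate holds was counted on some computed cases of the class; for further cases it may hold less often.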